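Start with the bicyclic reactant as drawn, `COB(OC)[C:5]1=[CH:10][C@@:2]2(C)[N:7]=[N:1][C@@H:9]1[N:4]=[N:8]2`. You can see that C2 carries a methyl group and C9 carries a hydrogen. C5, the neighbour of C9, carries the boron group with its two methoxy arms. C5 and C10 share a double bond, and C10 carries a hydrogen. N7 and N1 share a double bond as well. N4 and N8 share another, and that pair spans C9 and C2 as a bridge.

Now write out the whole step: `COB(OC)[C:5]1=[CH:10][C@@:2]2(C)[N:7]=[N:1][C@@H:9]1[N:4]=[N:8]2>>COB(OC)[c:5]1[cH:9][n:1][n:7][c:2](C)[cH:10]1.[N:4]#[N:8]`. The step drawn here, read from left to right, is a retro-Diels-Alder loss of dinitrogen from the bicyclic adduct of an azine and an alkyne.

Which bonds must go? Read it off the drawing: C2-N8 and N4-C9 break, and N4 and N8 leave as dinitrogen. Trace the ring through C5, C10, C2, N7, N1 and C9, and you will find those atoms all still joined in the product.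

Before any number, hear how a forecaster reasoned from these drawings. From the structures one would expect a strongly favourable fragmentation, with an aromatic ring and the triple bond of dinitrogen as the prize. The forecaster reasoned that such a step should have an early transition state. The forecaster expected a single stage with no intermediate, because the ring's gain should come only once both bonds lengthen. It reasoned that the methyl group on C2 should ease the loss of N8, so C2-N8 should run ahead of N4-C9. The forecaster concluded that these same gains would fix the height of the barrier.

Now walk along the path with your eye on C2-N8 and N4-C9. For the numbers ahead, unless something else is named, barriers are counted from the minimum at the reactant end of the path and given in electronic energy, in the gas phase, at B3LYP-D3(BJ)/def2-SVP. For the bonds, the charges are IAO charges and the bond orders are of Wiberg's kind, in the IAO basis.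

Where does the transition state lie? The transition state comes at 14% of the stretch of the path in which the bonds change. Look at the two labelled bonds C2-N8 and N4-C9 there: at 14% of the stretch of the path in which the bonds change, the electronic energy at B3LYP-D3(BJ)/def2-SVP in the gas phase is 1.2 kcal/mol above the minimum at the reactant end of the path, with C2-N8 at 1.70 Å (bond order 0.68), N4-C9 at 1.67 Å (0.72). At the transition state, C2-N8 and N4-C9 are about equally far along.

How high is the climb? The calculation gives a 2.1 kcal/mol barrier in electronic energy above the minimum at the reactant end of the path at ωB97M-V/def2-TZVP//B3LYP-D3(BJ)/def2-SVP in the gas phase. Beside it stands a 1.2 kcal/mol barrier in electronic energy above the minimum at the reactant end of the path at B3LYP-D3(BJ)/def2-SVP in the gas phase. The blind forecast of 12.0 kcal/mol for the barrier in electronic energy above the minimum at the reactant end of the path at B3LYP-D3(BJ)/def2-SVP in the gas phase came out 10.8 kcal/mol too high.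

Do the two bonds change in turn, or at once? The blind forecast that C2-N8 would change before N4-C9 along the path does not hold: along the path C2-N8 and N4-C9 change together. Follow each one on its own: C2-N8 reaches half of its change at 32% of the stretch of the path in which the bonds change, and N4-C9 reaches half of its change at 34% of that stretch.

On the position of the transition state, the blind forecast that the transition state would be early holds: judged by how far the bond changes have come at the transition state, 23% on average (under 40% early, over 60% late), the transition state is early; the per cent of the stretch says where it lies on the way, which is another measure. The blind forecast that the path would run in one stage holds: the path runs in one stage.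

Return to C2-N8 and N4-C9 on the other side of the transition state: at 74% of the stretch of the path in which the bonds change, the electronic energy at B3LYP-D3(BJ)/def2-SVP in the gas phase is 29.6 kcal/mol below the minimum at the reactant end of the path, with C2-N8 at 2.24 Å (bond order 0.11), N4-C9 at 2.23 Å (0.12). The point at 74% of that stretch is not the path's end: its energy stands 30.4 kcal/mol above the minimum at the product end of the path. The step as drawn has a reaction energy of -60.0 kcal/mol in electronic energy between the minima at the two ends of the path at B3LYP-D3(BJ)/def2-SVP in the gas phase.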